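`CCC(=O)[C:3](=[O:6])[CH:1]=[C:7]=[O:8].[CH2:4]=[O:5]`

The question is what happens to the barrier and the transition state of a ketene's ring-forming addition to formaldehyde when the propanoyl group on C3 is exchanged for a trifluoromethyl group.

In `CCC(=O)[C:3](=[O:6])[CH:1]=[C:7]=[O:8]` C3 carries the propanoyl group and a doubly bonded O6, and it is joined to C1, which is doubly bonded to the ketene carbon C7. The partner is `[CH2:4]=[O:5]`, with C4 and O5. The propanoyl reaction as drawn is `CCC(=O)[C:3](=[O:6])[CH:1]=[C:7]=[O:8].[CH2:4]=[O:5]>>CCC(=O)[C:3]1=[CH:1][C:7](=[O:8])[O:5][CH2:4][O:6]1`, and the trifluoromethyl member is `FC(F)(F)[C:3]([CH:1]=[C:7]=[O:8])=[O:6].[CH2:4]=[O:5]>>FC(F)(F)[C:3]1=[CH:1][C:7](=[O:8])[O:5][CH2:4][O:6]1`. Two bonds form: O6-C4 and C7-O5. As drawn, C3-C1 rises to a double bond, while O6-C3, C1-C7 and C4-O5 each drop to a single bond. The product `CCC(=O)[C:3]1=[CH:1][C:7](=[O:8])[O:5][CH2:4][O:6]1` holds a six-membered ring. The varied group sits on C3, which forms no new bond itself and stands next to O6, an atom that does.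

The forecaster reasoned that O5 would attack C7 and that negative charge would gather along C1, C3 and O6. It reasoned that the group on C3 would sit directly on this developing charge. The forecaster argued that a trifluoromethyl group would drain electron density from C3 and O6 and stabilise that charge at no cost elsewhere. The forecaster thought that a propanoyl group would act mainly by conjugation, and that part of its effect would be spent on the free reactant. The forecaster expected the trifluoromethyl member to reach its transition state more easily, and it guessed a definite size for the gap.

What follows is electronic energy at ωB97M-V/def2-TZVP on geometries from B3LYP-D3(BJ)/def2-SVP in the gas phase wherever nothing else is named, with each barrier counted from the separated molecules. For the two barriers, the blind forecast that the trifluoromethyl member would have the lower barrier holds: the barrier in electronic energy above the separated molecules at ωB97M-V/def2-TZVP//B3LYP-D3(BJ)/def2-SVP in the gas phase for the propanoyl member, 5.4 kcal/mol, is higher than that for the trifluoromethyl member, 2.3 kcal/mol. The blind forecast of 2.0 kcal/mol for the gap by which the trifluoromethyl member would lie below the other, both barriers taken in electronic energy above the separated molecules at ωB97M-V/def2-TZVP//B3LYP-D3(BJ)/def2-SVP in the gas phase, came out 1.1 kcal/mol too small, which counts as a hit. Across the pair, the barrier in electronic energy above the separated molecules at ωB97M-V/def2-TZVP//B3LYP-D3(BJ)/def2-SVP in the gas phase of the propanoyl member lies 3.1 kcal/mol above that of the trifluoromethyl member.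

The transition states come next, bond by bond. The bond to look at now is O6-C4, on the O6 that is bonded to C3. O6-C4 at the transition state of the trifluoromethyl member, 2.25 Å, is longer than that bond at the transition state of the propanoyl member, 2.16 Å. The other new bond is C7-O5, on the ketene carbon reached from C3 through C1. Within the propanoyl member, O6-C4 at the transition state of the propanoyl member, 2.16 Å, is longer than C7-O5, 2.10 Å. Within the trifluoromethyl member, C7-O5 at the transition state of the trifluoromethyl member, 2.13 Å, is shorter than O6-C4, 2.25 Å.

For the progress of the bonds, the bond orders are of Wiberg's kind, in the IAO basis, at B3LYP-D3(BJ)/def2-SVP. The two members are about the same in the share of its change in bond order that O6-C4 has made and the share of its change in bond order that C7-O5 has made, all at the transition state. On the position along the path, the transition state is early in both members. At the end of the step, the reaction energy in electronic energy between the separate, relaxed molecules of the two sides at ωB97M-V/def2-TZVP//B3LYP-D3(BJ)/def2-SVP in the gas phase for the propanoyl member, -30.7 kcal/mol, is higher than that for the trifluoromethyl member, -34.1 kcal/mol.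

Does the O6-C4 distance at the transition state go along with the barrier in this pair?

In this pair the lower barrier in electronic energy above the separated molecules at ωB97M-V/def2-TZVP//B3LYP-D3(BJ)/def2-SVP in the gas phase goes with the longer O6-C4 distance at the transition state.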